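`[F:9][C:7][F:2].CCC(=O)C(C)(C)[C:6]#[CH:8]`

What happens to the bonds when this carbene meets this alkyne, and what barrier do two kinds of calculation give for the step?

Start with the bonds to be made, C7-C8 and C7-C6, in the reaction as drawn, `[F:9][C:7][F:2].CCC(=O)C(C)(C)[C:6]#[CH:8]>>CCC(=O)C(C)(C)[C:6]1=[CH:8][C:7]1([F:9])[F:2]`; none is drawn as breaking. The step drawn here, read from left to right, is an addition of a singlet carbene to an alkyne (a cyclopropene forms).

The carbene, `[F:9][C:7][F:2]`, is difluorocarbene: its one carbon, C7, bears the two fluorine atoms F9 and F2 and nothing else. The alkyne, `[CH:8]#[C:6]C(C)(C)C(=O)CC`, has C6 and C8 joined by a triple bond. C8 is the end of the chain and carries one hydrogen. C6 carries a quaternary carbon with two methyl groups, and that carbon is attached to the carbonyl carbon of a ketone, whose other side is an ethyl group. New in `CCC(=O)C(C)(C)[C:6]1=[CH:8][C:7]1([F:9])[F:2]` is a three-membered ring of C6, C7 and C8: C8-C6 is now a double bond inside the ring, C7 carries F9 and F2 beside its two ring bonds, C8 its hydrogen, and C6 the quaternary carbon.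

Geometries from B3LYP-D3(BJ)/def2-SVP; on them electronic energies in the gas phase, barriers from the separated molecules. 9.4 kcal/mol at M06-2X/def2-TZVP, 11.3 kcal/mol at ωB97M-V/def2-TZVP: this step's barrier moves by +1.9 kcal/mol between the two. In its class 112 steps are computed alike, median move +1.6 kcal/mol; the middle eight tenths reach from +1.0 kcal/mol to +1.9 kcal/mol: this step lies at the upper edge of that span. Take what M06-2X/def2-TZVP gives for the barrier of a next step computed alike, add the class's median, and the result estimates the ωB97M-V/def2-TZVP barrier within an allowance of 0.6 kcal/mol: it held in eight of ten or more of these steps. If nothing is added, this step's barrier at M06-2X/def2-TZVP is 1.9 kcal/mol off the one at ωB97M-V/def2-TZVP; the sum with the median, 11.0 kcal/mol, is 0.3 kcal/mol off, within the allowance. This step is one of the 112 steps counted.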